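Which bonds have to be made and broken in `C[B:1](C)[CH2:2][C:4](c1ccco1)=[O:5]>>C[B:1](C)[O:5][C:4](c1ccco1)=[CH2:2]`? B1-O5 has to form, and B1-C2 has to break.

The step drawn here, read from left to right, is a 1,3-shift of boron from carbon to oxygen in an alpha-boryl ketone.

What surrounds these atoms in the reactant? Boron B1 carries two methyl groups and, as its third substituent, the methylene carbon C2. B1 therefore has three bonds to carbon and none to oxygen. C2 bears two hydrogens and links B1 to the carbonyl carbon C4. C4 carries O5 as its doubly bonded oxygen, and its third substituent is a furan ring, attached through the ring carbon next to the ring oxygen.

How are the two ends of the change connected? B1 and O5 stand at the two ends of the chain B1, C2, C4, O5, and they share no bond in the reactant.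

What else has to change along that chain? C2-C4 rises to a double bond, and C4-O5 drops to a single bond.

Which groups stay where they are? The two methyl groups stay on B1, the two hydrogens stay on C2, and the furan ring stays on C4. That ring has five atoms, four carbons and one oxygen, and none of its bonds changes as drawn.

What is new in the product? The carbonyl group is gone. Boron now bears an oxygen beside its two methyl groups, O5 bridges B1 and C4 through single bonds, and C2 has become a terminal methylene end on a new carbon-carbon double bond.

Geometries from B3LYP-D3(BJ)/def2-SVP; on them electronic energies in the gas phase, barriers from the reactant at its lowest located minimum. The barrier of this step: 9.6 kcal/mol at B3LYP/def2-SVP; 10.2 kcal/mol at B3LYP-D3(BJ)/def2-SVP; the move, +0.6 kcal/mol. That move has a median of +0.9 kcal/mol in its class (41 steps computed alike) and runs from +0.1 kcal/mol to +1.4 kcal/mol in eight of ten: this step lies inside that span. Add the class's median to a barrier at B3LYP/def2-SVP: in eight of ten or more of these steps the sum lay within 0.8 kcal/mol of the barrier at B3LYP-D3(BJ)/def2-SVP; on a next step of the class allow for as much. This step's own sum, 10.5 kcal/mol, misses its barrier at B3LYP-D3(BJ)/def2-SVP by 0.3 kcal/mol: within the allowance; with nothing added the two barriers lie 0.6 kcal/mol apart; this step is itself among the 41 steps counted.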